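`[H]/N=[CH:2]\[CH:5](C)[C:8](O)=[O:9]`

Four atoms carry everything that changes here: C2, C5, C8 and O9, and at the saddle point they close into a ring of four reacting atoms. Before trusting any energy, a sceptic asks what the structures themselves say.

The reactant is `[H]/N=[CH:2]\[CH:5](C)[C:8](O)=[O:9]`. In it the imine carbon C2 is attached to C5, which also bears a methyl group and the carboxyl carbon C8; O9 is the doubly bonded oxygen of that acid group. The product is `[H]/N=[CH:2]\[O:9]/[C:8](O)=[CH:5]/C`. There the imine carbon hangs on O9. So C2-C5 breaks and C2-O9 forms: the imine carbon moves from carbon to oxygen across the C5, C8, O9 unit. Along with that, C8-O9 drops to a single bond and C8-C5 rises to a double bond. One bond forms, one bond breaks, and the two between them exchange their character.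

What has to be known next? How high is the saddle point above the reactant minimum, and how does that number depend on the level that is asked? Where does the product minimum lie?

A convention is needed before any value is quoted: what follows is electronic energy at B3LYP-D3(BJ)/def2-SVP in the gas phase wherever nothing else is named, with each barrier counted from the minimum at the reactant end of the path. The saddle point and the minima on both sides were optimised at that level, and every other level is a single point on those structures.

For the height, the optimisation's own level yields a barrier in electronic energy above the minimum at the reactant end of the path at B3LYP-D3(BJ)/def2-SVP in the gas phase that comes to 71.8 kcal/mol. What remains when the dispersion term is left out? The answer is a barrier in electronic energy above the minimum at the reactant end of the path at B3LYP/def2-SVP//B3LYP-D3(BJ)/def2-SVP in the gas phase that comes to 71.5 kcal/mol. Asked next, with another basis set as well, the calculation returns a barrier in electronic energy above the minimum at the reactant end of the path at M06-2X/def2-TZVP//B3LYP-D3(BJ)/def2-SVP in the gas phase that comes to 74.1 kcal/mol. The fourth level contributes a barrier in electronic energy above the minimum at the reactant end of the path at ωB97M-V/def2-TZVP//B3LYP-D3(BJ)/def2-SVP in the gas phase that comes to 74.5 kcal/mol.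

Now the product side, taken in the same order. The two minima are separated by a reaction energy in electronic energy between the minima at the two ends of the path at B3LYP-D3(BJ)/def2-SVP in the gas phase that comes to 25.3 kcal/mol. Leaving out the dispersion term yields a reaction energy in electronic energy between the minima at the two ends of the path at B3LYP/def2-SVP//B3LYP-D3(BJ)/def2-SVP in the gas phase that comes to 24.4 kcal/mol. Then comes a reaction energy in electronic energy between the minima at the two ends of the path at M06-2X/def2-TZVP//B3LYP-D3(BJ)/def2-SVP in the gas phase that comes to 22.9 kcal/mol, and finally a reaction energy in electronic energy between the minima at the two ends of the path at ωB97M-V/def2-TZVP//B3LYP-D3(BJ)/def2-SVP in the gas phase that comes to 25.6 kcal/mol.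

How far does each barrier stand from the one at the geometry's own level? As for the correction term, at B3LYP-D3(BJ)/def2-SVP, in electronic energy, the D3(BJ) dispersion term moves the barrier, counted from the minimum at the reactant end of the path, by 0.3 kcal/mol, which counts as about the same. For the third level, going from B3LYP-D3(BJ)/def2-SVP to M06-2X/def2-TZVP//B3LYP-D3(BJ)/def2-SVP, in electronic energy in the gas phase, raises the barrier, counted from the minimum at the reactant end of the path, by 2.3 kcal/mol. For the fourth, going from B3LYP-D3(BJ)/def2-SVP to ωB97M-V/def2-TZVP//B3LYP-D3(BJ)/def2-SVP, in electronic energy in the gas phase, raises the barrier, counted from the minimum at the reactant end of the path, by 2.7 kcal/mol.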